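`C[C@:9]1(c2cccc([N+](=O)[O-])c2)[CH2:8][C:5](=O)[O:4]1`

Four bonds have to change here, C8-C9, O4-C5, C8-C5 and C9-O4, and the reaction as drawn shows how: `C[C@:9]1(c2cccc([N+](=O)[O-])c2)[CH2:8][C:5](=O)[O:4]1>>C[C:9](c1cccc([N+](=O)[O-])c1)=[O:4].O=[C:5]=[CH2:8]`.

As drawn, from left to right, this step is a [2+2] cycloreversion of a beta-lactone to a ketene and a carbonyl compound.

The reactant is a single molecule built around a four-membered ring of one oxygen and three carbons. Going round that ring, O4 is bonded to C5, C5 to C8, C8 to C9, and C9 back to O4. C5 is the carbonyl carbon of the lactone: it carries an oxygen outside the ring through a double bond, and its link to O4 makes it the ester carbon. C8 is a plain methylene carbon with two hydrogens. C9 is the one stereocentre of the reactant, a quaternary carbon that carries a methyl group and a phenyl ring besides its two ring bonds. That phenyl ring has a nitro group meta to C9, and the nitro group is attached well outside the four labelled ring atoms.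

Two bonds break, and they lie on opposite sides of the ring, sharing no atom. C8-C9 breaks, a carbon-carbon single bond, and O4-C5 breaks, the single bond between the ring oxygen and the carbonyl carbon. The ring is thereby cut into two separate molecules. The two ring bonds left over each gain an order: C8-C5 rises to a double bond, and C9-O4 rises to a double bond. One product is ketene, in which C5 now bears two double bonds, one to its carbonyl oxygen and one to C8. The other product is a ketone, in which C9 is now a carbonyl carbon, double-bonded to O4 and bearing the methyl group and the nitrophenyl ring.

B3LYP-D3(BJ)/def2-SVP for energies, geometries and harmonic frequencies alike, an ideal gas at 298.15 K and 1 atm; in this class one molecule passes through the saddle point, and barriers count from the reactant at its lowest located minimum.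

The Gibbs free energy of activation is the electronic barrier plus the changes in zero-point energy and thermal enthalpy, plus the entropy term, which is minus the temperature times the change in entropy.

This reaction's barrier: 47.7 kcal/mol in electronic energy, 44.6 kcal/mol in free energy; the correction is -3.1 kcal/mol.

One molecule keeps its translation and nearly all its rotation: the entropy term alone comes to -0.6 kcal/mol.

166 reactions of the class are counted: their median correction is -3.4 kcal/mol, and four of five run from -4.2 kcal/mol to -2.7 kcal/mol; here it lies inside that range.

Taking 3.4 kcal/mol off the electronic barrier of each of these reactions gave the one in free energy to within 0.8 kcal/mol in at least four cases in five: the margin to keep.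

Here: 47.7 kcal/mol less 3.4 kcal/mol leaves 44.3 kcal/mol, against 44.6 kcal/mol computed: 0.3 kcal/mol apart, inside the margin.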